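If I keep one saddle point and change the level of theory, how far does the barrier change?

Let us take a real case and start from the drawing: `c1csc([C:1]#[N+:8][O-:2])c1.CS(=O)(=O)/[CH:9]=[CH:4]/C>>CS(=O)(=O)[C@@H:9]1[C:1](c2cccs2)=[N:8][O:2][C@H:4]1C`. On the left, the thiophene ring stands on C1, C1 is bonded to N8, and N8 carries O2. In the other molecule, the methylsulfonyl group stands on C9 and the methyl group on C4, and C9 and C4 share a double bond. On the right, the thiophene ring is still on C1 and the two groups are still on C9 and C4, but the atoms C1, N8, O2, C4 and C9 now make up a ring of five atoms. Two bonds form, C1-C9 and O2-C4, C1-N8 drops from a triple to a double bond, and C9-C4 drops to a single bond.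

The step drawn here, read from left to right, is a 1,3-dipolar cycloaddition of a nitrile oxide to an alkene.

At the saddle point of this step the reacting atoms form a ring of five atoms. The saddle point and the minima on both sides were optimised at B3LYP-D3(BJ)/def2-SVP, and every other level here is a single point on those geometries. What does each of those levels do to the barrier, and what are the barriers themselves? And what becomes of the reaction energy?

For everything that comes, here the level is B3LYP-D3(BJ)/def2-SVP in the gas phase, energies are told in electronic energy and a barrier is measured from the separated molecules, save where something else is named.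

Two of the single points share a functional and differ in basis set. For the first of them, in electronic energy in the gas phase, the change from B3LYP-D3(BJ)/def2-SVP to M06-2X/6-311+G(d,p)//B3LYP-D3(BJ)/def2-SVP raises the barrier, counted from the separated molecules, by 6.6 kcal/mol. For the second, in electronic energy in the gas phase, the change from B3LYP-D3(BJ)/def2-SVP to M06-2X/def2-TZVP//B3LYP-D3(BJ)/def2-SVP raises the barrier, counted from the separated molecules, by 10.1 kcal/mol. Next comes a level that keeps the basis set of the geometry's own level: in electronic energy in the gas phase, the change from B3LYP-D3(BJ)/def2-SVP to PBE0-D3(BJ)/def2-SVP//B3LYP-D3(BJ)/def2-SVP moves the barrier, counted from the separated molecules, by 0.9 kcal/mol: the two values count as about the same. The remaining two share a basis set and differ in functional. For one of them, in electronic energy in the gas phase, the change from B3LYP-D3(BJ)/def2-SVP to ωB97M-V/def2-TZVP//B3LYP-D3(BJ)/def2-SVP raises the barrier, counted from the separated molecules, by 6.3 kcal/mol. For the other, in electronic energy in the gas phase, the change from B3LYP-D3(BJ)/def2-SVP to ωB97X-D/def2-TZVP//B3LYP-D3(BJ)/def2-SVP raises the barrier, counted from the separated molecules, by 10.5 kcal/mol.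

Those are the shifts, so now take the barriers themselves, level by level in that same order. One set of structures, the saddle point and the minima on both sides as optimised at B3LYP-D3(BJ)/def2-SVP, gives a barrier in electronic energy above the separated molecules in the gas phase of 3.4 kcal/mol at B3LYP-D3(BJ)/def2-SVP, 10.0 kcal/mol at M06-2X/6-311+G(d,p), 13.5 kcal/mol at M06-2X/def2-TZVP, 4.3 kcal/mol at PBE0-D3(BJ)/def2-SVP, 9.7 kcal/mol at ωB97M-V/def2-TZVP and 13.9 kcal/mol at ωB97X-D/def2-TZVP.

Now the reaction energies, in the same order of levels, with the geometry's own level at the head. The step has a reaction energy of -47.0 kcal/mol between the separate, relaxed molecules of the two sides, in electronic energy at B3LYP-D3(BJ)/def2-SVP in the gas phase. Next comes a reaction energy of -50.9 kcal/mol between the separate, relaxed molecules of the two sides, in electronic energy at M06-2X/6-311+G(d,p)//B3LYP-D3(BJ)/def2-SVP in the gas phase. Then stands a reaction energy of -46.4 kcal/mol between the separate, relaxed molecules of the two sides, in electronic energy at M06-2X/def2-TZVP//B3LYP-D3(BJ)/def2-SVP in the gas phase. The following entry is a reaction energy of -52.6 kcal/mol between the separate, relaxed molecules of the two sides, in electronic energy at PBE0-D3(BJ)/def2-SVP//B3LYP-D3(BJ)/def2-SVP in the gas phase. After it comes a reaction energy of -50.8 kcal/mol between the separate, relaxed molecules of the two sides, in electronic energy at ωB97M-V/def2-TZVP//B3LYP-D3(BJ)/def2-SVP in the gas phase. The list closes with a reaction energy of -45.2 kcal/mol between the separate, relaxed molecules of the two sides, in electronic energy at ωB97X-D/def2-TZVP//B3LYP-D3(BJ)/def2-SVP in the gas phase.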